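Let us start with what stands on the board. One molecule is `C=C/[CH:8]=[N+:7](/C)[O-:9]`: C8 bears a vinyl group and a hydrogen, N7 carries a methyl group and the formal positive charge, and O9 carries the formal negative charge. The other molecule is `NC(=O)[CH:5]=[CH2:2]`: C5 bears the primary amide group, and C2 is an unsubstituted methylene end. In the product `C=C[C@@H:8]1[N:7](C)[O:9][C@H:5](C(N)=O)[CH2:2]1` we read two new bonds. C8-C2 forms and O9-C5 forms. C8-N7 drops to a single bond and C2-C5 drops to a single bond. The product holds a ring of five atoms as drawn, with the vinyl group and the amide group still on their carbons. At the saddle point the reacting atoms form a ring of five atoms, and its shape is exo, with the amide carbonyl group s-cis to the reacting C2-C5 double bond.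

Now we need an energy, and before that a convention: the level is B3LYP-D3(BJ)/def2-SVP in the gas phase and the energies are given in electronic energy, unless something else is named; a barrier is counted from the separated molecules. How high is the saddle point, and where does the product lie? For the geometry's own level we write down a 6.7 kcal/mol barrier in electronic energy above the separated molecules at B3LYP-D3(BJ)/def2-SVP in the gas phase. The step as a whole comes with a -26.6 kcal/mol reaction energy in electronic energy between the separate, relaxed molecules of the two sides at B3LYP-D3(BJ)/def2-SVP in the gas phase.

From here on we leave all the optimised structures untouched and only ask for their energies anew. What does each further name on the board make of this step? We begin with the nearest name, where we note a 15.2 kcal/mol barrier in electronic energy above the separated molecules at B3LYP/def2-SVP//B3LYP-D3(BJ)/def2-SVP in the gas phase. Against our starting number, in electronic energy in the gas phase, the change from B3LYP-D3(BJ)/def2-SVP to B3LYP/def2-SVP//B3LYP-D3(BJ)/def2-SVP raises the barrier, counted from the separated molecules, by 8.5 kcal/mol. Its value for the whole step is a -18.1 kcal/mol reaction energy in electronic energy between the separate, relaxed molecules of the two sides at B3LYP/def2-SVP//B3LYP-D3(BJ)/def2-SVP in the gas phase.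

Next we keep the first name and exchange the basis set, and the calculation returns a 6.0 kcal/mol barrier in electronic energy above the separated molecules at B3LYP-D3(BJ)/6-31G(d)//B3LYP-D3(BJ)/def2-SVP in the gas phase. Set beside the home value, in electronic energy in the gas phase, the change from B3LYP-D3(BJ)/def2-SVP to B3LYP-D3(BJ)/6-31G(d)//B3LYP-D3(BJ)/def2-SVP moves the barrier, counted from the separated molecules, by 0.6 kcal/mol, which counts as about the same.

With that second basis set we turn to another name and find a 6.5 kcal/mol barrier in electronic energy above the separated molecules at M06-2X/6-31G(d)//B3LYP-D3(BJ)/def2-SVP in the gas phase. Here in electronic energy in the gas phase, the change from B3LYP-D3(BJ)/def2-SVP to M06-2X/6-31G(d)//B3LYP-D3(BJ)/def2-SVP moves the barrier, counted from the separated molecules, by 0.2 kcal/mol, which counts as about the same.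

Two names remain on the board. For one of them, in electronic energy in the gas phase, the change from B3LYP-D3(BJ)/def2-SVP to ωB97X-D/def2-SVP//B3LYP-D3(BJ)/def2-SVP raises the barrier, counted from the separated molecules, by 1.4 kcal/mol. For the other, in electronic energy in the gas phase, the change from B3LYP-D3(BJ)/def2-SVP to ωB97M-V/def2-TZVP//B3LYP-D3(BJ)/def2-SVP raises the barrier, counted from the separated molecules, by 3.9 kcal/mol.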